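Which end of one molecule pairs with which end of the other? The forecaster thought of that on seeing the two structures. The step as drawn is `Br/[CH:3]=[CH:6]/[CH:7]=[CH2:5].FC(F)[CH:9]=[O:2]>>FC(F)[C@@H:9]1[C@H:3](Br)[CH:6]=[CH:7][CH2:5][O:2]1`. As drawn, from left to right, this step is a hetero-Diels-Alder reaction of a diene with a heterodienophile. Partner A is `[CH2:5]=[CH:7]/[CH:6]=[CH:3]/Br`, which bears C3, C5, C6 and C7, and partner B is `[O:2]=[CH:9]C(F)F`, which bears O2 and C9.

What can be read off the drawing alone? Two bonds form, C3-C9 and C5-O2, and the product holds a ring of six atoms. C6-C7 rises to a double bond, while C3-C6, C7-C5 and C9-O2 each drop to a single bond. The bromine stands on C3 and the difluoromethyl group on C9.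

Everything beyond that has to be argued or computed. The forecaster reasoned that the difluoromethyl group pulled electron density away from C9 and left that carbon a good electrophile. It reasoned that C3 would remain the more nucleophilic end of the diene and would pair with C9, but that ranking was probably mistaken, as C5, the end far from the bromine, is likely the more nucleophilic one. The forecaster expected C3-C9 to be the more advanced bond at the transition state, with C5-O2 lagging well behind. It argued that the electron-rich oxygen would close only once charge had begun to shift toward it. The forecaster assumed that the bromine on C3 would lengthen the C3-C9 contact slightly. The forecaster judged the transition state central from the bond orders it pictured there. For the barrier, the forecaster argued that a carbon-oxygen pi bond had to be given up and that the oxygen lone pairs would give no help. That should keep the barrier above those of carbon-carbon dienophiles. It expected the fluorines to lower the barrier somewhat.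

A sceptic sets all this aside and asks for lengths. How long is each contact at the saddle point? The optimised structure has C3-C9 measuring 2.06 Å at the transition state. The forecast of 2.05 Å for C3-C9 was 0.01 Å too short, which counts as a hit. The same structure has C5-O2 measuring 2.04 Å. The forecast of 2.45 Å for C5-O2 was 0.41 Å too long. For scale, the product holds C3-C9 measuring 1.54 Å at the product end of the path and C5-O2 measuring 1.42 Å.

A length leaves open how much bonding is present. The next measure needs its terms fixed: by bond order is meant the Wiberg bond order in the IAO basis, by charge the IAO charge, at B3LYP-D3(BJ)/def2-SVP. What do the new contacts carry? The bond order of C5-O2 at the transition state, 0.34, is smaller than that of C3-C9, 0.45. And the bonds of the starting molecules, what has become of them? The calculation shows a C3-C6 bond order of 1.38 at the transition state, a C7-C5 bond order of 1.48 and a C9-O2 bond order of 1.46, with a C6-C7 bond order of 1.42 in the link between the two drawn double bonds. How far along is that, measured against the whole change? C3-C9 has made 46% of its change in bond order, and C5-O2 has made 35% of its change in bond order. The two forming bonds have made 40% of their change in bond order on average. On the look of the saddle point, the blind forecast that the transition state would be central holds: the saddle point is central. Is there any intermediate to reckon with on the way? The path runs in one stage.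

Only now does energy come in, and a number means nothing until its terms are fixed: unless the sentence names something else, read every energy as electronic energy at B3LYP-D3(BJ)/def2-TZVP on geometries from B3LYP-D3(BJ)/def2-SVP in the gas phase and every barrier as measured from the separated molecules. How much does the whole step release? The calculation arrives at a reaction energy of -26.9 kcal/mol between the separate, relaxed molecules of the two sides, in electronic energy at B3LYP-D3(BJ)/def2-TZVP//B3LYP-D3(BJ)/def2-SVP in the gas phase. What does it cost to bring each partner into its saddle-point shape? The 25.6 kcal/mol of electronic energy to distort partner A, the 14.9 kcal/mol of electronic energy to distort partner B and the electronic interaction energy of -24.6 kcal/mol between them add up to the barrier of 15.9 kcal/mol in electronic energy above the separated molecules at B3LYP-D3(BJ)/def2-SVP in the gas phase. Which partner pays the bigger share? The electronic distortion energy of partner B at B3LYP-D3(BJ)/def2-SVP in the gas phase, 14.9 kcal/mol, is smaller than that of partner A, 25.6 kcal/mol.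

Does a surrounding continuum alter the height? The barrier, counted from the separated molecules, moves by 0.1 kcal/mol on the way from the gas phase into the SMD (solvation model based on density) continuum model of toluene, at B3LYP-D3(BJ)/def2-SVP, in electronic energy: the two values count as about the same. For the other medium, the barrier, counted from the separated molecules, moves by 0.2 kcal/mol on the way from the gas phase into the SMD (solvation model based on density) continuum model of acetonitrile, at B3LYP-D3(BJ)/def2-SVP, in electronic energy: the two values count as about the same.

One question remains, and a sceptic presses it hardest: how much does the height depend on the method? Level after level on the same structures (the saddle point and the minima on both sides, from B3LYP-D3(BJ)/def2-SVP), the barrier in electronic energy above the separated molecules in the gas phase reads 15.9 kcal/mol at B3LYP-D3(BJ)/def2-SVP, 15.2 kcal/mol at B3LYP-D3(BJ)/6-31G(d), 17.7 kcal/mol at M06-2X/6-31G(d), 18.6 kcal/mol at PBE0-D3(BJ)/def2-TZVP and 21.2 kcal/mol at B3LYP-D3(BJ)/def2-TZVP. The blind forecast of 23.0 kcal/mol for the barrier in electronic energy above the separated molecules at B3LYP-D3(BJ)/def2-TZVP//B3LYP-D3(BJ)/def2-SVP in the gas phase was 1.8 kcal/mol too high, which counts as a hit. On the same geometries the more reliable ωB97M-V/def2-TZVP gives this step a barrier of 22.6 kcal/mol and a reaction energy of -34.2 kcal/mol.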